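`C[C:2]1(C)[C:9](=O)[O:4][C@H:6]1C(F)(F)F`

The drawing puts two methyl groups on C2 and a trifluoromethyl group and one hydrogen on C6: `C[C:2]1(C)[C:9](=O)[O:4][C@H:6]1C(F)(F)F>>C[C:2](C)=[CH:6]C(F)(F)F.O=[C:9]=[O:4]`. As drawn, from left to right, this step is a loss of carbon dioxide from a beta-lactone ([2+2] cycloreversion to an alkene). One molecule stands on the left and two on the right, with no reagent drawn. The reactant is a four-membered ring made of C2, C9, O4 and C6. C9 is the carbonyl carbon, with its second oxygen outside the ring, and O4 is the ring oxygen, bonded to C9 and C6. C6 is the one stereocentre drawn. Two ring bonds break, C2-C9 and C6-O4. The C2-C6 single bond rises to a double bond in the alkene, and the alkene shows no stereocentre at C6. C9 leaves with O4 and the carbonyl oxygen as carbon dioxide, where O4-C9 rises to a double bond. No structure was relaxed in a solvent model: each such model acts on the gas-phase geometries as they are; barriers are heights above the reactant at its lowest located minimum; the level is B3LYP-D3(BJ)/def2-SVP throughout, and the kind of energy is electronic. For this step the calculation gives a barrier of 44.1 kcal/mol in the gas phase and of 43.9 kcal/mol in a conductor-like polarizable continuum model of toluene; the shift with the change of medium is -0.2 kcal/mol. Among the steps counted for the class, 172 in all, this change of medium moves the barrier by -2.1 kcal/mol in the median; -3.5 kcal/mol to -0.3 kcal/mol covers eight of ten steps; this step is one of the counted; it lies above that span. Should a further step of the class come up, take 2.1 kcal/mol off its barrier in the gas phase to estimate the one in the conductor-like model of toluene, the margin being 1.8 kcal/mol (so far does the span reach from its median); no error of a continuum model is in that margin, only the spread of the shift; the margin of this class is larger than half of its median shift (1.8 kcal/mol against 2.1 kcal/mol): in eight of ten counted steps the barrier shifts the same way, by -3.5 kcal/mol at one end and -0.3 kcal/mol at the other. With this step's own numbers the rule reads 44.1 kcal/mol less 2.1 kcal/mol, or 42.0 kcal/mol, beside 43.9 kcal/mol computed in the conductor-like model of toluene, a distance of 1.9 kcal/mol, outside the margin; had nothing been taken off, only 0.2 kcal/mol would lie between the two: this step is served better without the rule.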